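Exam question: for the step `O=[C:8]=[C:6](Cl)Cl.FC(F)C[C:5]#[CH:1]>>O=[C:8]1[C:6](Cl)(Cl)[C:5](CC(F)F)=[CH:1]1`, which bonds change, in what order, and how high is the barrier?

As drawn, from left to right, this step is a [2+2] cycloaddition of a ketene with an alkyne to a cyclobutenone. In the ketene, C8 carries the oxygen through a double bond and is joined to C6 by a second double bond. C6 bears the two chlorine atoms and no other group. In the alkyne, C1 is the terminal carbon and bears one hydrogen. C5, joined to C1 by the triple bond, bears the side chain: a methylene group, then a carbon with two fluorine atoms.

Two bonds form: C6-C5 and C8-C1. Each of them joins one atom of the ketene to one atom of the alkyne. The product as drawn holds a ring of four carbon atoms. In that drawing C6-C8 is a single bond and C1-C5 is a double bond. The oxygen remains on C8, the chlorine atoms on C6, the side chain on C5 and the hydrogen on C1. What remains open is the height of the barrier and the order of the new bonds.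

Here the level is B3LYP-D3(BJ)/def2-SVP in the gas phase, energies are told in electronic energy and a barrier is measured from the complex of the two partners, save where something else is named. The bond orders are of Wiberg's kind, in the IAO basis.

Where does the transition state lie? The transition state lies at 20% of the stretch of the path in which the bonds change. The atoms to look at are C6 and C5, and C8 and C1: at 20% of the stretch of the path in which the bonds change, the electronic energy at B3LYP-D3(BJ)/def2-SVP in the gas phase is 16.8 kcal/mol above the complex of the two partners, with C6-C5 at 2.83 Å (bond order 0.10), C8-C1 at 1.81 Å (0.48). The climb to the transition state comes out as a 16.8 kcal/mol barrier in electronic energy above the complex of the two partners at B3LYP-D3(BJ)/def2-SVP in the gas phase. Beside it stands a 20.5 kcal/mol barrier in electronic energy above the complex of the two partners at ωB97M-V/def2-TZVP//B3LYP-D3(BJ)/def2-SVP in the gas phase.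

How far have the two forming bonds come at the transition state? The two forming bonds have made 28% of their change in bond order at the transition state, on average: by that measure (under 40% early, over 60% late) it is early; where it lies on the way, in per cent of the stretch, is another measure.

Do C6-C5 and C8-C1 change together or one after the other? Along the path C6-C5 lags behind C8-C1. The path runs in two stages through a single transition state, with no minimum between them.

How far along the stretch does each new bond reach the midpoint of its change? C8-C1 has made half of its change by 21% of the stretch of the path in which the bonds change, and C6-C5 has made half of its change by 71% of that stretch.

Now C6-C5 is the bond to look at, beside C8-C1: at 98% of the stretch of the path in which the bonds change, the electronic energy at B3LYP-D3(BJ)/def2-SVP in the gas phase is 15.1 kcal/mol below the complex of the two partners, with C6-C5 at 1.67 Å (bond order 0.90), C8-C1 at 1.48 Å (1.00). Further on, from the point at 98% of that stretch the energy has 37.3 kcal/mol yet to fall to the minimum at the product end of the path. The whole path carries a -52.4 kcal/mol reaction energy in electronic energy between the minima at the two ends of the path at B3LYP-D3(BJ)/def2-SVP in the gas phase.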